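Problem. Consider `C[C@@:7]12[C:6](=[O:9])[CH2:8][C@@H:1]1[NH:5]2>>[O+:9]#[C-:6].[H]/[N:5]=[C:7](/C)[CH:1]=[CH2:8]`, in which a bicyclic amino ketone gives carbon monoxide and an unsaturated imine. How high is the barrier above the reactant, and what kind of transition state does the step have? The data set of Grambow, Pattanaik and Green gives the saddle point and the energies at B97-D3/def2-mSVP: electronic energies in the gas phase, each side as the set optimised it, the molecules of a side together as one complex. Ours, at B3LYP-D3(BJ)/def2-SVP on the set's geometries, are the bond orders (Wiberg, IAO basis), the IAO charges and any energy named at that level. The set checked that the motion of the imaginary mode fits the bonds that change, and it reports no path followed down from the saddle point.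

Solution. What has to be known at the start is which bonds change. In the reactant `C[C@@:7]12[C:6](=[O:9])[CH2:8][C@@H:1]1[NH:5]2` the carbonyl carbon C6 is bonded to C7 and to C8, and N5 bridges C7 and C1 in a three-membered ring. In the products C6 keeps O9 alone. So C8-C6 breaks, C7-C6 breaks and N5-C1 breaks, while C1-C8 rises to a double bond, C7-N5 rises to a double bond and C6-O9 rises to a triple bond.

Which atoms take part at the saddle point? The reacting atoms form a ring of five atoms there.

How stretched are the three breaking bonds? The optimised saddle point has lengths of 2.14 Å for C8-C6 and 2.09 Å for N5-C1 and 1.68 Å for C7-C6 at the transition state. Is that a true saddle point? It carries a single imaginary frequency of 675i cm-1.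

Do the two bonds that hold C6 stand equally? On bond order, C8-C6 stands at 54% of its change in bond order at the transition state, and C7-C6 stands at 23% of its change in bond order. And the aziridine bond? Here N5-C1 stands at 55% of its change in bond order. Compared directly, N5-C1 and C8-C6 are about equally far along at the transition state, and at the transition state, C7-C6 is less advanced than C8-C6.

Where does that place the saddle point between the two sides? Computed over all three, on average the three breaking bonds stand at 44% of their change in bond order at the transition state, and this is a central transition state.

How high is the climb? The calculation finds a barrier of 58.3 kcal/mol above the reactant. What does the step return? It has a reaction energy that comes to -11.7 kcal/mol. And the way back? That direction meets a reverse barrier above the products' complex that comes to 69.9 kcal/mol.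

Answer: a barrier of 58.3 kcal/mol above the reactant at B97-D3/def2-mSVP; a central transition state.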